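The bonds to be made and broken in `O=[N+]([O-])c1cc[c:2]([O:4]/[CH:1]=[N:8]/c2ccccc2)cc1>>O=[N+]([O-])c1cc[c:2]([N:8](c2ccccc2)[CH:1]=[O:4])cc1` are these: C2-N8 forms and C2-O4 breaks. The step drawn here, read from left to right, is a Chapman rearrangement.

The starting molecule `O=[N+]([O-])c1cc[c:2]([O:4]/[CH:1]=[N:8]/c2ccccc2)cc1` is an imidate with a benzene ring at each end of its central chain. C2 is a carbon of the left-hand ring, and a nitro group stands on the ring carbon opposite C2. C2 carries O4, O4 is singly bonded to C1, and C1 is doubly bonded to N8. Besides O4 and N8, C1 carries one hydrogen. N8 carries an unsubstituted phenyl ring in addition to C1.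

C2 and N8 have no bond between them in the reactant. They are the two ends of the chain C2, O4, C1, N8, with O4 and C1 in the middle. The nitrophenyl ring is the group that changes partner: through C2 it is attached to oxygen on the left of the arrow and to nitrogen on the right. In the same step, O4-C1 rises to a double bond and C1-N8 drops to a single bond. No atom leaves and none comes in, so reactant and product are isomers. The nitro group, the phenyl ring on N8 and the hydrogen on C1 stay where they are drawn.

The product `[O:4]=[CH:1][N:8](c1ccccc1)[c:2]1ccc([N+](=O)[O-])cc1` is a formamide. N8 now bears three carbons: C1, C2 of the nitrophenyl ring and the phenyl ring. C1 now bears a double bond to O4, and O4 bears C1 alone.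

Electronic energies in the gas phase, barriers from the reactant at its lowest located minimum; both levels on geometries from B3LYP-D3(BJ)/def2-SVP. Between M06-2X/def2-TZVP and ωB97M-V/def2-TZVP this step's barrier moves by -2.6 kcal/mol: from 43.0 kcal/mol to 40.4 kcal/mol. Among the 102 steps of its class computed alike the median move is -3.0 kcal/mol; between -3.7 kcal/mol and -2.7 kcal/mol lie eight of ten: this step lies over the upper end of that span. In eight of ten or more of these steps the class's median, added to the barrier at M06-2X/def2-TZVP, gave the barrier at ωB97M-V/def2-TZVP to within 0.7 kcal/mol: on a next step of the class computed alike allow for that much. For this step too the sum came within the allowance: 40.0 kcal/mol, 0.4 kcal/mol from its barrier at ωB97M-V/def2-TZVP.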